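Let us begin with what the forecaster could see, and what not. It had the two drawn structures, `[H]/N=C\[C:8]12O[N:6]1[C:7](N)=[CH:1]2` and `[H]/N=C\[c:8]1o[n:6][c:7](N)[cH:1]1`, the list of bonds that change, and the level and medium. It had no number from the calculation.

We can read the drawing ourselves. In the reactant C8, the oxygen and N6 make a three-membered ring. C8, N6, C7 and C1 make a four-membered ring, with a double bond drawn between C7 and C1. The two rings share one bond, and that is the one at stake: C8-N6 breaks. What remains is a five-membered ring of C8, the oxygen, N6, C7 and C1. An amino group stands on C7, and the imine carbon hangs on C8.

The forecaster reasoned that the shared bond should be weak from the start, with poor overlap between its two atoms. It reasoned that the lone pairs on N6 and on the oxygen could assist the lengthening bond. It expected the step to release a great deal of energy, and it argued that such a pull should bring the saddle point after only a small stretch of the bond. From this the forecaster concluded that the barrier should be low and that the transition state should be early.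

Now we go through the calculation. We start with the geometry of the one bond that is cut. The optimised structures have C8-N6 at 1.46 Å at the reactant end of the path and C8-N6 at 1.87 Å at the transition state. The forecast of 1.98 Å for C8-N6 was 0.11 Å too long, which counts as a hit.

Next we ask how far the bonding has come at that point, and for that we need a convention: bond orders are Wiberg bond orders in the IAO basis and charges are IAO charges. At the saddle point we find a C8-N6 bond order of 0.41 at the transition state. Around the ring there are a C8-C1 bond order of 1.07, a C7-C1 bond order of 1.42 and a C7-N6 bond order of 1.10. On the scale of its own change, C8-N6 stands at 64% of its change in bond order. The course of the path is simple: along the path the bonds change in one stage. As for the position of the saddle point, the blind forecast that the transition state would be early does not hold: this is a late transition state.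

The charges on the two atoms that part are worth a line on the board. The calculation gives C8 with a charge of 0.29 e at the reactant end of the path and N6 with a charge of -0.16 e. Then come C8 with a charge of 0.38 e at the transition state and N6 with a charge of -0.31 e.

That leaves the energies, and a word on how we count them: unless something else is named, an energy here is an electronic energy at B3LYP-D3(BJ)/def2-SVP in the gas phase, and a barrier is counted from the minimum at the reactant end of the path. Between the two ends of the path we have a reaction energy of -71.2 kcal/mol in electronic energy between the minima at the two ends of the path at B3LYP-D3(BJ)/def2-SVP in the gas phase. For the climb to the saddle point the computed result is a barrier in electronic energy above the minimum at the reactant end of the path at B3LYP-D3(BJ)/def2-SVP in the gas phase that comes to 19.5 kcal/mol. On that height, the blind forecast of 14.0 kcal/mol for the barrier in electronic energy above the minimum at the reactant end of the path at B3LYP-D3(BJ)/def2-SVP in the gas phase was 5.5 kcal/mol too low.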